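In `O=[CH:6][CH:4]1CCC1>>[H][H].O=[C:6]=[C:4]1CCC1`, a formyl group sits on a saturated four-membered carbon ring, and the two reacting hydrogen atoms stand on neighbouring carbons: H6 on the aldehyde carbon C6 and H4 on the ring carbon C4. Its class: steps of two public data sets, computed anew, in which bonds between the same elements form, break and change their order in the same pattern. The reactant is cyclobutanecarbaldehyde. Its ring holds four carbon atoms: C4 and three methylene carbons that carry no label. C6 bears the doubly bonded oxygen atom, H6 and the bond to C4. C4 is the ring carbon at the branch point; it bears H4, C6 and two ring methylene carbons. The two reacting carbons are directly bonded, and each carries one of the two reacting hydrogen atoms. The ring holds no heteroatom and carries no further substituent. The step is a loss of dihydrogen from these two adjacent carbons, with one molecule as its sole reactant. C6-H6 breaks and C4-H4 breaks. H6-H4 forms, a new bond between the two departing hydrogen atoms, and C6-C4 rises to a double bond. At the saddle point the reacting atoms C6, H6, H4 and C4 form a ring of four atoms. The products are dihydrogen and a ketene, `O=[C:6]=[C:4]1CCC1`: C4 now bears a double bond to C6 in place of H4, and C6 bears two double bonds, one to oxygen and one to C4, in place of H6. The four-membered carbon ring stands intact as drawn. Counted from the minimum at the reactant end of the path: electronic energies, gas phase, geometries from B3LYP-D3(BJ)/def2-SVP throughout. The barrier of this step: 84.2 kcal/mol at M06-2X/def2-TZVP; 83.7 kcal/mol at ωB97M-V/def2-TZVP; the move, -0.5 kcal/mol. For that change the class's median is -0.5 kcal/mol over 89 steps computed alike; eight of ten lie between -2.1 kcal/mol and +0.2 kcal/mol; this step lies inside that span. Between M06-2X/def2-TZVP and ωB97M-V/def2-TZVP the class's median move is small, -0.5 kcal/mol: on a next step of this class computed alike it is the allowance that counts: 1.6 kcal/mol around the barrier at M06-2X/def2-TZVP with the median added, as in eight of ten or more of these steps. For this step too the sum came within the allowance: 83.7 kcal/mol, 0.0 kcal/mol from its barrier at ωB97M-V/def2-TZVP; with nothing added the two barriers lie 0.5 kcal/mol apart; this step is one of the 89 steps counted.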